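`F[C:2]1=[C:4](c2ccc(Br)cc2)[O:8][C:10](=[O:5])[C:1]1=[O:9]`

Start with the bonds that have to be made and broken, and look for O8-C10 and C10-C1 in the drawing: `F[C:2]1=[C:4](c2ccc(Br)cc2)[O:8][C:10](=[O:5])[C:1]1=[O:9]>>[O+:5]#[C-:10].F[C:2]([C:4](c1ccc(Br)cc1)=[O:8])=[C:1]=[O:9]`. The step drawn here, read from left to right, is a loss of carbon monoxide from a furan-2,3-dione to an alpha-oxoketene.

What do you have on the left? You have a five-membered ring of C1, C2, C4, O8 and C10, with O8 as its one ring oxygen. C10 is bonded to O8 and carries O5 as a carbonyl group, which makes it the carbonyl carbon of a cyclic ester. C1 is bonded to C10 and carries O9 as a ketone carbonyl group. C2 and C4 share the ring double bond. C2 bears the fluorine atom, and C4 bears a phenyl ring with bromine para to C4.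

Now, what changes at those atoms? O8-C10 breaks and C10-C1 breaks, and C10 departs with O5 as carbon monoxide. In that molecule C10-O5 rises to a triple bond, with a formal positive charge on O5 and a formal negative charge on C10. And the other product? O8 keeps C4 as its one partner, and O8-C4 rises to a double bond, the ketone carbonyl group beside the bromophenyl ring. C1-C2 rises to a double bond, and C1 now stands between C2 and O9 as the ketene carbon. C2-C4 drops to a single bond. Does any bond form between atoms that start apart? None does.

Each barrier stands above the reactant at its lowest located minimum; barriers are told in electronic energy, at B3LYP-D3(BJ)/def2-SVP; the geometries are those optimised in the gas phase, and a solvent model enters by single-point energies on them. This step has a barrier of 35.8 kcal/mol in the gas phase and one of 39.2 kcal/mol in a conductor-like polarizable continuum model of acetonitrile: the change of medium shifts the barrier by +3.4 kcal/mol. Among the steps counted for the class, 368 in all, a median shift of +3.1 kcal/mol is found, and a span of +1.8 kcal/mol to +3.7 kcal/mol for eight of ten; this step belongs to those counted and lies within that span. When a further step of the class is taken up, add 3.1 kcal/mol to the value in the gas phase, and the result estimates that step's barrier in the conductor-like model of acetonitrile; that estimate has a margin of 1.3 kcal/mol, the span's greatest distance from the median; the margin is as wide as the shift scatters in the class and says nothing of a model's accuracy. With this step's own numbers the rule reads 35.8 kcal/mol plus 3.1 kcal/mol, or 38.9 kcal/mol; in the conductor-like model of acetonitrile the calculation finds 39.2 kcal/mol; the two lie 0.3 kcal/mol apart, inside the margin; with nothing added the gap would be 3.4 kcal/mol.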